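`CN(C)C(=O)c1cc[c:7]([C:5](=O)[N:1]=[N+:4]=[N-:2])cc1`

We begin at the carbonyl carbon C5, which carries three things as drawn: its oxygen, the ring carbon C7, and the azide chain that runs N1, N4, N2. Here is the dimethylcarbamoyl case with its labels on: `CN(C)C(=O)c1cc[c:7]([C:5](=O)[N:1]=[N+:4]=[N-:2])cc1>>CN(C)C(=O)c1cc[c:7]([N:1]=[C:5]=O)cc1.[N:4]#[N:2]`. Reading across the arrow, we see that one bond forms and two break. C7-N1 forms and C7-C5 breaks, and the ring moves from carbon to nitrogen. In the same step N1-N4 breaks and C5-N1 rises to a double bond. N4 and N2 leave as `N#N`, and an isocyanate stays behind on C7. All of this is common to the five members.

What differs is one group, para to C7, and it touches none of the labelled atoms. We can sort the five by the atom that joins this group to the ring. In `CN(C)C(=O)c1ccc(C(=O)N=[N+]=[N-])cc1` and `[N-]=[N+]=NC(=O)c1ccc(C(=O)C(F)(F)F)cc1` that atom is a carbonyl carbon: the dimethylcarbamoyl group carries a nitrogen with two methyl groups on it, and the trifluoroacetyl group carries a carbon with three fluorines. In `C[Si](C)(C)c1ccc(C(=O)N=[N+]=[N-])cc1` it is silicon, bearing three methyl groups. In `[N-]=[N+]=NC(=O)c1ccc(OC(F)(F)F)cc1` it is oxygen, and that oxygen bears a trifluoromethyl group. In `CC(C)Cc1ccc(C(=O)N=[N+]=[N-])cc1` it is the methylene carbon of the isobutyl group.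

What would we look for in these drawings, with no calculation at hand? The forecaster reasoned that the ring would be partly bonded to both C5 and N1 while N1 lost its leaving group. It reasoned that C7 would then carry a fraction of positive charge. The forecaster concluded that a para group feeding density into the ring should lower the barrier, and that one pulling density out should raise it. The isobutyl group, a simple alkyl donor, was expected to give the lowest barrier. The trimethylsilyl group was thought to be close to neutral and should sit just above isobutyl. The forecaster judged that trifluoromethoxy would come next, with a strong pull through its bonds softened by a little donation from the oxygen lone pairs. The dimethylcarbamoyl group should be slightly harder still, as a conjugated carbonyl acceptor blunted by its amide nitrogen. The trifluoroacetyl group was expected to be the strongest acceptor of the set, and it should drain C7 most and give the highest barrier.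

Before any energy goes on the board, we fix one convention: unless something else is named, an energy here is an electronic energy at ωB97M-V/def2-TZVP on geometries from B3LYP-D3(BJ)/def2-SVP in the gas phase, and a barrier is counted from the reactant at its lowest located minimum. Now the climb for all five. The blind forecast that the barriers would rise in the order the isobutyl member, the trimethylsilyl member, the trifluoromethoxy member, the dimethylcarbamoyl member and the trifluoroacetyl member stays open: the calculation does not settle it: in rising order of the barrier in electronic energy above the reactant at its lowest located minimum at ωB97M-V/def2-TZVP//B3LYP-D3(BJ)/def2-SVP in the gas phase: the trifluoroacetyl member, 31.7 kcal/mol, and the dimethylcarbamoyl member, 31.8 kcal/mol, and the trimethylsilyl member, 31.8 kcal/mol, and the isobutyl member, 32.1 kcal/mol, and the trifluoromethoxy member, 32.1 kcal/mol, about the same. Across the series we have a range of 0.4 kcal/mol between the lowest and the highest value of the barrier in electronic energy above the reactant at its lowest located minimum at ωB97M-V/def2-TZVP//B3LYP-D3(BJ)/def2-SVP in the gas phase in the series.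

Which other quantity moves from member to member? We take the reaction energy, for the whole step from the azide to the isocyanate and dinitrogen. In rising order of the reaction energy in electronic energy between the separate, relaxed molecules of the two sides at ωB97M-V/def2-TZVP//B3LYP-D3(BJ)/def2-SVP in the gas phase: the trifluoroacetyl member, -54.7 kcal/mol; the dimethylcarbamoyl member, -53.3 kcal/mol, and the trimethylsilyl member, -53.1 kcal/mol, and the trifluoromethoxy member, -52.6 kcal/mol, and the isobutyl member, -52.3 kcal/mol, about the same.

Then we look inside the saddle point. The bond orders are of Wiberg's kind, in the IAO basis, at B3LYP-D3(BJ)/def2-SVP. The transition state is early in all five members.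

We write up the three bonds that form or break, with one carbonyl member to begin: C7-N1 stands at 16% of its change in bond order at the transition state of the dimethylcarbamoyl member, C7-C5 stands at 22% of its change in bond order and N1-N4 stands at 64% of its change in bond order. On average the three forming and breaking bonds stand at 34% of their change in bond order. The other carbonyl member goes beside it on the board: C7-N1 stands at 16% of its change in bond order at the transition state of the trifluoroacetyl member, C7-C5 stands at 22% of its change in bond order and N1-N4 stands at 65% of its change in bond order. Now the case with silicon on the ring: N1-N4 stands at 64% of its change in bond order at the transition state of the trimethylsilyl member, and at the transition state of the trimethylsilyl member, C7-C5 is less advanced than N1-N4. With oxygen on the ring, N1-N4 stands at 65% of its change in bond order at the transition state of the trifluoromethoxy member, and N1-N4 is further along than C7-C5 at the transition state of the trifluoromethoxy member. With the methylene carbon on the ring, N1-N4 stands at 64% of its change in bond order at the transition state of the isobutyl member, and at the transition state of the isobutyl member, C7-N1 is less advanced than N1-N4.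

How evenly do the bonds change across the series? For the two carbonyl members we write down a synchronicity of 0.56 at the transition state of the dimethylcarbamoyl member and a synchronicity of 0.55 at the transition state of the trifluoroacetyl member. The silicon, oxygen and methylene cases add a synchronicity of 0.55 at the transition state of the trimethylsilyl member, a synchronicity of 0.55 at the transition state of the trifluoromethoxy member and a synchronicity of 0.56 at the transition state of the isobutyl member.

One distance gets its own column on the board, the bond that ties the ring to the carbonyl carbon. The carbonyl pair has a C7-C5 distance of 1.56 Å at the transition state of the dimethylcarbamoyl member and a C7-C5 distance of 1.56 Å at the transition state of the trifluoroacetyl member. The remaining three have a C7-C5 distance of 1.56 Å at the transition state of the trimethylsilyl member, a C7-C5 distance of 1.55 Å at the transition state of the trifluoromethoxy member and a C7-C5 distance of 1.55 Å at the transition state of the isobutyl member.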